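Faced with `CC(C)C[C@H]1C[C@@:9]2(C)[N:6]=[CH:8][C@@H:4]1[N:3]=[N:2]2>>CC(C)C[C@H]1C[C:9](C)=[N:6][CH:8]=[CH:4]1.[N:3]#[N:2]`, the forecaster thought that dinitrogen should leave the bicycle in a single move. As drawn, from left to right, this step is a retro-Diels-Alder loss of dinitrogen from the bicyclic adduct of an azine and an alkene.

What does the drawing offer? C9 and C4 are the two bridgeheads, and three bridges of two atoms each run between them. One bridge is N2 and N3, joined by a double bond. Another is N6 and C8, also joined by a double bond, and C8 bears a hydrogen. The third is a pair of carbons: a methylene group beside C9, and beside C4 a carbon that carries the branched alkyl chain. C9 bears a methyl group, while C4 bears a hydrogen. To reach the products, C9-N2 and N3-C4 break, N2-N3 rises to a triple bond, C9-N6 rises to a double bond, C4-C8 rises to a double bond and C8-N6 drops to a single bond. No bond forms between atoms that were unbonded in the drawing. N2 and N3 depart as `N#N`, and the remaining ring is `CC1=NC=C[C@@H](CC(C)C)C1`.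

Which of the two breaking bonds should stretch further? The forecaster pictured C9 as a quaternary carbon with a methyl group and an imine nitrogen on it. The forecaster reasoned that C9 should bear electron deficiency better than the secondary carbon C4. It expected C9-N2 to run ahead of N3-C4 at the transition state. It guessed a strongly stretched C9-N2 beside an N3-C4 that would only have begun to lengthen.

How high should the climb be? The forecaster judged that the barrier would depend on how much new conjugation would be available at the transition state. It expected only moderate help from the conjugated chain that would emerge in the product ring. It guessed its barrier with that moderate help in mind.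

Where on the path should the saddle point lie? The forecaster expected a strongly downhill step. It reasoned that even the stretched bond would still be some way from broken. It concluded that the transition state should be central.

Now to the calculation, one question at a time. What happens to C9-N2? The optimised structures run from C9-N2 at 1.52 Å at the reactant end of the path to C9-N2 at 1.81 Å at the transition state. The forecast of 2.25 Å for C9-N2 came out 0.44 Å too long.

And N3-C4? Along the path the computed structures go from N3-C4 at 1.51 Å at the reactant end of the path to N3-C4 at 1.83 Å at the transition state. The forecast of 1.85 Å for N3-C4 came out 0.02 Å too long, which counts as a hit.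

Next, the height of the climb. Energies are given in electronic energy at ωB97M-V/def2-TZVP//B3LYP-D3(BJ)/def2-SVP in the gas phase, unless something else is named, and a barrier is counted from the minimum at the reactant end of the path. For the whole step the calculation finds a reaction energy in electronic energy between the minima at the two ends of the path at ωB97M-V/def2-TZVP//B3LYP-D3(BJ)/def2-SVP in the gas phase that comes to -36.0 kcal/mol. For the saddle point itself, the barrier in electronic energy above the minimum at the reactant end of the path in the gas phase, always with the saddle point and the minima on both sides as optimised at B3LYP-D3(BJ)/def2-SVP, comes to 7.3 kcal/mol at B3LYP-D3(BJ)/def2-SVP, 10.0 kcal/mol at PBE0-D3(BJ)/def2-TZVP, 11.2 kcal/mol at ωB97X-D/6-311+G(d,p), 12.1 kcal/mol at ωB97X-D/def2-SVP and 10.8 kcal/mol at ωB97M-V/def2-TZVP. The blind forecast of 27.0 kcal/mol for the barrier in electronic energy above the minimum at the reactant end of the path at ωB97M-V/def2-TZVP//B3LYP-D3(BJ)/def2-SVP in the gas phase came out 16.2 kcal/mol too high.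

What does a surrounding continuum do to that climb? Going from the gas phase to a conductor-like polarizable continuum model of toluene at B3LYP-D3(BJ)/def2-SVP, in electronic energy, moves the barrier, counted from the reactant at its lowest located minimum, by 1.0 kcal/mol, which counts as about the same. For the other solvent, going from the gas phase to the SMD (solvation model based on density) continuum model of acetonitrile at B3LYP-D3(BJ)/def2-SVP, in electronic energy, raises the barrier, counted from the reactant at its lowest located minimum, by 2.2 kcal/mol.

How far have the bonds come at the saddle point? By bond order is meant the Wiberg bond order in the IAO basis, by charge the IAO charge, at B3LYP-D3(BJ)/def2-SVP. The saddle point has a single imaginary frequency of 497i cm-1. In that mode, C9-N2 makes up 46% of the stretching of the two breaking bonds in the imaginary mode, and N3-C4 makes up 54% of the stretching of the two breaking bonds in the imaginary mode. The structure shows C9-N2 with a bond order of 0.56 at the transition state and N3-C4 with a bond order of 0.57. Its neighbouring bonds carry N2-N3 with a bond order of 2.33, C9-N6 with a bond order of 1.25 and C4-C8 with a bond order of 1.25. Beside them stands C8-N6 with a bond order of 1.58. C9-N2 stands at 38% of its change in bond order, and N3-C4 stands at 39% of its change in bond order. Along the path N3-C4 and C9-N2 change together, and the path has a single stage. The blind forecast that the transition state would be central does not hold: this is an early transition state.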